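I read the drawing: `CO[C:1]([CH:4]=[CH2:2])=[CH2:8].N#C[C:9]#[CH:7]>>CO[C:1]1=[CH:4][CH2:2][CH:7]=[C:9](C#N)[CH2:8]1`. A methoxy group sits on C1, next to the reacting end C8. A cyano group sits on C9, itself a reacting atom. C7 carries only hydrogen. C2 and C8 are the two methylene ends of the diene.

Now the bonds. C2-C7 forms. C8-C9 forms. That closes a six-membered ring. C4-C1 rises to a double bond. C2-C4 drops to a single bond. C1-C8 drops to a single bond. The triple bond of the alkyne ends as a double bond.

As drawn, from left to right, this step is a Diels-Alder reaction with an alkyne as the dienophile.

What would one predict from the structures alone? The forecaster reasoned that the methoxy group would make the diene electron rich. It reasoned that the cyano group would make the alkyne electron poor. It expected the partners to be well matched. It judged the pairing of ends as drawn to be the less natural one. It reasoned that the polarization would work somewhat against this pattern. It expected a barrier above that of the other regioisomer. It expected a barrier below that of a plain diene and alkyne because both groups would remain. For the reaction energy, the forecaster reasoned that pi bonds would be traded for sigma bonds. It expected a strongly exothermic step.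

I want a number now, so I fix the ground rules. The setting, unless another is named: electronic energy, ωB97M-V/def2-TZVP//B3LYP-D3(BJ)/def2-SVP, the gas phase, with a barrier measured from the separated molecules.

Here the calculation finds a barrier of 21.0 kcal/mol at ωB97M-V/def2-TZVP//B3LYP-D3(BJ)/def2-SVP in the gas phase, in electronic energy, above the separated molecules. On the height of this saddle point, the blind forecast of 19.0 kcal/mol for the barrier in electronic energy above the separated molecules at ωB97M-V/def2-TZVP//B3LYP-D3(BJ)/def2-SVP in the gas phase lies 2.0 kcal/mol under the calculated value and counts as a hit.

I keep the saddle point and change the kind of energy. Zero-point energy is the vibrational energy a molecule keeps even at absolute zero. Adding it brings a barrier of 21.9 kcal/mol at ωB97M-V/def2-TZVP//B3LYP-D3(BJ)/def2-SVP in the gas phase, in electronic energy with zero-point energy, above the separated molecules. Enthalpy brings a barrier of 21.2 kcal/mol at ωB97M-V/def2-TZVP//B3LYP-D3(BJ)/def2-SVP in the gas phase, in enthalpy, above the separated molecules. Free energy comes next, with a barrier of 32.9 kcal/mol at ωB97M-V/def2-TZVP//B3LYP-D3(BJ)/def2-SVP in the gas phase, in free energy (harmonic, 1 atm), above the separated molecules. Treating the low modes after Grimme yields a barrier of 33.3 kcal/mol at ωB97M-V/def2-TZVP//B3LYP-D3(BJ)/def2-SVP in the gas phase, in free energy (low modes after Grimme, 1 atm), above the separated molecules. Now I switch the standard state and write down a barrier of 31.0 kcal/mol at ωB97M-V/def2-TZVP//B3LYP-D3(BJ)/def2-SVP in the gas phase, in free energy (harmonic, 1 M), above the separated molecules. With the low modes after Grimme again, I write down a barrier of 31.4 kcal/mol at ωB97M-V/def2-TZVP//B3LYP-D3(BJ)/def2-SVP in the gas phase, in free energy (low modes after Grimme, 1 M), above the separated molecules.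

Next I keep the geometries and change the method. The barrier in electronic energy above the separated molecules in the gas phase, always with the saddle point and the minima on both sides as optimised at B3LYP-D3(BJ)/def2-SVP, comes to 14.6 kcal/mol at B3LYP-D3(BJ)/def2-SVP, 20.0 kcal/mol at B3LYP/6-31G(d), 12.9 kcal/mol at B3LYP-D3(BJ)/6-31G(d), 14.0 kcal/mol at PBE0-D3(BJ)/def2-TZVP and 21.0 kcal/mol at ωB97M-V/def2-TZVP. I compare each with the geometry's own level. In electronic energy in the gas phase, the change from B3LYP-D3(BJ)/def2-SVP to B3LYP/6-31G(d)//B3LYP-D3(BJ)/def2-SVP raises the barrier, counted from the separated molecules, by 5.4 kcal/mol. Then, in electronic energy in the gas phase, the change from B3LYP-D3(BJ)/def2-SVP to B3LYP-D3(BJ)/6-31G(d)//B3LYP-D3(BJ)/def2-SVP lowers the barrier, counted from the separated molecules, by 1.7 kcal/mol. Also, in electronic energy in the gas phase, the change from B3LYP-D3(BJ)/def2-SVP to PBE0-D3(BJ)/def2-TZVP//B3LYP-D3(BJ)/def2-SVP moves the barrier, counted from the separated molecules, by 0.6 kcal/mol: the two values count as about the same.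

Solvent comes last, one model at a time. Going from the gas phase to a conductor-like polarizable continuum model of acetonitrile at B3LYP-D3(BJ)/def2-SVP, in electronic energy, moves the barrier, counted from the separated molecules, by 0.4 kcal/mol: the two values count as about the same. Then, going from the gas phase to the SMD (solvation model based on density) continuum model of acetonitrile at B3LYP-D3(BJ)/def2-SVP, in electronic energy, lowers the barrier, counted from the separated molecules, by 1.3 kcal/mol. For the other solvent, going from the gas phase to a conductor-like polarizable continuum model of toluene at B3LYP-D3(BJ)/def2-SVP, in electronic energy, moves the barrier, counted from the separated molecules, by 0.2 kcal/mol: the two values count as about the same. Finally, going from the gas phase to the SMD (solvation model based on density) continuum model of toluene at B3LYP-D3(BJ)/def2-SVP, in electronic energy, moves the barrier, counted from the separated molecules, by 0.7 kcal/mol: the two values count as about the same.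

I finish where the step leads. The path ends with a -62.8 kcal/mol reaction energy at ωB97M-V/def2-TZVP//B3LYP-D3(BJ)/def2-SVP in the gas phase, in electronic energy, between the minima at the two ends of the path. I also note a -62.1 kcal/mol reaction energy at B3LYP-D3(BJ)/def2-SVP in the gas phase, in electronic energy, between the minima at the two ends of the path. The two sides show a -68.5 kcal/mol reaction energy at ωB97M-V/def2-TZVP//B3LYP-D3(BJ)/def2-SVP in the gas phase, in electronic energy, between the separate, relaxed molecules of the two sides. The blind forecast of -54.0 kcal/mol for the reaction energy in electronic energy between the separate, relaxed molecules of the two sides at ωB97M-V/def2-TZVP//B3LYP-D3(BJ)/def2-SVP in the gas phase lies 14.5 kcal/mol over the calculated value.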